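What happens to the bonds of this step, and how high is its barrier?

The reactant `[CH3:6][NH:8][C:4](N)(N)[C:1](C)(C)C` is built around the saturated carbon C4, which bears four groups: two primary amino groups, a tert-butyl group attached through its quaternary carbon C1, and a methylamino group attached through N8. Beside its bond to C4, C1 bears three methyl groups. N8 bears one hydrogen and the methyl carbon C6, and H6 is one of the three hydrogens on C6. The molecule is neutral and has an open chain of atoms running C1, C4, N8, C6. The reaction as drawn is `C[C:1](C)(C)[C:4](N)(N)[NH:8][CH3:6]>>N[C-:4](N)[NH+:8]=[CH2:6].C[CH:1](C)C`. Its class: steps of two public data sets, computed anew, in which bonds between the same elements form, break and change their order in the same pattern.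

One molecule gives two products here. Two bonds break: C4-C1, which holds the tert-butyl group on C4, and C6-H6, one of the carbon-hydrogen bonds of the methyl group on N8. One bond forms: C1-H6, which joins the hydrogen from that methyl group to the quaternary carbon of the tert-butyl group. H6 therefore passes between the two ends of the chain, from C6 to C1, in the same step that separates C1 from C4.

One product is the neutral hydrocarbon `C[CH:1](C)C`, in which C1 bears the former H6 in place of its former bond to C4. The other is `[CH2:6]=[NH+:8][C-:4](N)N`, also neutral overall. In it, C4 bears the two amino groups, N8 and a formal negative charge. N8 bears a formal positive charge, its hydrogen and a double bond to C6, now a methylene end.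

Gas phase, electronic energies, barriers from the minimum at the reactant end of the path; the geometries come from B3LYP-D3(BJ)/def2-SVP. At M06-2X/def2-TZVP this step's barrier is 76.9 kcal/mol, at ωB97M-V/def2-TZVP 77.3 kcal/mol: a move by +0.4 kcal/mol. The class's own record, 79 steps computed alike: a median move of +0.4 kcal/mol, eight of ten from -0.1 kcal/mol to +0.8 kcal/mol: this step lies inside that span. Between M06-2X/def2-TZVP and ωB97M-V/def2-TZVP the class's median move is small, +0.4 kcal/mol: on a next step of this class computed alike it is the allowance that counts: 0.5 kcal/mol around the barrier at M06-2X/def2-TZVP with the median added, as in eight of ten or more of these steps. For this step the sum is 77.3 kcal/mol and the barrier at ωB97M-V/def2-TZVP 77.3 kcal/mol: 0.0 kcal/mol apart, within the allowance; with nothing added the two barriers lie 0.4 kcal/mol apart; this step is one of the 79 steps counted.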